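Look at what is drawn before you think about any energy. In `O=[C:4]=[CH:5]F` the carbon C4 carries a doubly bonded oxygen and is doubly bonded to C5, which bears a fluorine. In `[O:3]=[CH:6]C(F)(F)F` the carbon C6 carries a trifluoromethyl group and is doubly bonded to O3. Which bonds must change? Two bonds form, C5-C6 and C4-O3. C5-C4 drops to a single bond, and C6-O3 drops to a single bond. The product `O=C1O[C@H](C(F)(F)F)[C@@H]1F` holds a four-membered ring.

What would you expect from these structures alone? The forecaster reasoned that the trifluoromethyl group would make C6 very electron-poor and activate the aldehyde. It reasoned that the fluorine on C5 would make that end of the ketene a weaker nucleophile. The forecaster concluded that the barrier should be that of an uncatalysed ketene-carbonyl cycloaddition, trimmed a little by the activated aldehyde. The forecaster argued that two pi bonds would be traded for two sigma bonds. It expected the closing of the ring to cost energy, but expected the weak ketene pi bond and the destabilised aldehyde carbonyl to make the net process downhill.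

Now, what do you mean by "the barrier"? You need a convention first: unless something else is named, an energy here is an electronic energy at ωB97M-V/def2-TZVP on geometries from B3LYP-D3(BJ)/def2-SVP in the gas phase, and a barrier is counted from the separated molecules. For this saddle point the calculation arrives at an 11.7 kcal/mol barrier in electronic energy above the separated molecules at ωB97M-V/def2-TZVP//B3LYP-D3(BJ)/def2-SVP in the gas phase. On the height of this saddle point, the blind forecast of 27.0 kcal/mol for the barrier in electronic energy above the separated molecules at ωB97M-V/def2-TZVP//B3LYP-D3(BJ)/def2-SVP in the gas phase lies 15.3 kcal/mol over the calculated value. Over the whole step you arrive at a reaction energy in electronic energy between the separate, relaxed molecules of the two sides at ωB97M-V/def2-TZVP//B3LYP-D3(BJ)/def2-SVP in the gas phase that comes to -48.0 kcal/mol. The blind forecast of -27.0 kcal/mol for the reaction energy in electronic energy between the separate, relaxed molecules of the two sides at ωB97M-V/def2-TZVP//B3LYP-D3(BJ)/def2-SVP in the gas phase lies 21.0 kcal/mol over the calculated value.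

From where do you count? So far you have counted from the separated molecules, yet a second zero is available. On that second zero the calculation has a 15.2 kcal/mol barrier in electronic energy above the complex of the two partners at ωB97M-V/def2-TZVP//B3LYP-D3(BJ)/def2-SVP in the gas phase. Now compare the same two zeros with the method that produced the geometries. Counted from the complex of the two partners the barrier in electronic energy at B3LYP-D3(BJ)/def2-SVP in the gas phase is 5.4 kcal/mol higher than counted from the separated molecules. Keep basis-set superposition in mind: with a double-zeta basis, partners that sit close use each other's basis functions, so the complex and the saddle point both come out a few kcal/mol too low relative to the separated molecules.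

What happens if you keep the structures and change only the method? Keeping the structures of the saddle point and of the minima on both sides as B3LYP-D3(BJ)/def2-SVP gave them, the barrier in electronic energy above the separated molecules in the gas phase is 8.1 kcal/mol at B3LYP-D3(BJ)/def2-SVP, 9.7 kcal/mol at M06-2X/6-31G(d), 7.1 kcal/mol at PBE0-D3(BJ)/def2-SVP, 14.3 kcal/mol at ωB97X-D/def2-TZVP and 11.7 kcal/mol at ωB97M-V/def2-TZVP. Take them one by one against the geometry's own method: set against B3LYP-D3(BJ)/def2-SVP, M06-2X/6-31G(d)//B3LYP-D3(BJ)/def2-SVP raises the barrier, counted from the separated molecules, by 1.6 kcal/mol, both in electronic energy in the gas phase. Next, set against B3LYP-D3(BJ)/def2-SVP, PBE0-D3(BJ)/def2-SVP//B3LYP-D3(BJ)/def2-SVP moves the barrier, counted from the separated molecules, by 1.0 kcal/mol, which counts as about the same, both in electronic energy in the gas phase. And for the third, set against B3LYP-D3(BJ)/def2-SVP, ωB97X-D/def2-TZVP//B3LYP-D3(BJ)/def2-SVP raises the barrier, counted from the separated molecules, by 6.2 kcal/mol, both in electronic energy in the gas phase.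

Last, what does a continuum around the molecules do to the same saddle point? Going from the gas phase to a conductor-like polarizable continuum model of acetonitrile at B3LYP-D3(BJ)/def2-SVP, in electronic energy, raises the barrier, counted from the separated molecules, by 1.1 kcal/mol, while going from the gas phase to the SMD (solvation model based on density) continuum model of acetonitrile at B3LYP-D3(BJ)/def2-SVP, in electronic energy, moves the barrier, counted from the separated molecules, by 0.3 kcal/mol, which counts as about the same. Then, going from the gas phase to a conductor-like polarizable continuum model of toluene at B3LYP-D3(BJ)/def2-SVP, in electronic energy, moves the barrier, counted from the separated molecules, by 0.6 kcal/mol, which counts as about the same, and going from the gas phase to the SMD (solvation model based on density) continuum model of toluene at B3LYP-D3(BJ)/def2-SVP, in electronic energy, moves the barrier, counted from the separated molecules, by 0.0 kcal/mol, which counts as about the same.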